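Start with me at the reactant end of the path, with the two species as drawn. Here is the whole reaction: `[F:6][C:5][F:4].CC(C)(c1cccc(C#N)c1)[C:1]#[CH:3]>>CC(C)(c1cccc(C#N)c1)[C:1]1=[CH:3][C@@:5]1([F:6])[F:4]`. As drawn, from left to right, this step is an addition of a singlet carbene to an alkyne (a cyclopropene forms).

Take a moment over the labels now. Read the left side with care. One partner is a single carbon, C5, carrying two fluorine atoms, F4 and F6, and nothing else. The other partner ends in a carbon-carbon triple bond, C3-C1. C3 is the terminal carbon and carries one hydrogen. C1 is joined to a carbon that bears two methyl groups and a benzene ring, and that ring carries a cyano group.

Now read the right side. C5 is bonded to both C3 and C1, so two bonds form, C5-C3 and C5-C1. C5 still carries F4 and F6. C3-C1 is drawn triple on the left of the arrow and double on the right. The right side holds a three-membered ring. The two methyl groups, the benzene ring and the cyano group are drawn alike on both sides.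

Now we walk along the path, and you need two conventions for that. Energies are given in electronic energy at B3LYP-D3(BJ)/def2-SVP in the gas phase, unless something else is named, and a barrier is counted from the complex of the two partners. Bond orders are Wiberg bond orders in the IAO basis and charges are IAO charges.

Which atoms should you watch? Watch the ones that carry the new bonds: C5, C3 and C1. Put your finger on C5: how far does it stand from C3 and from C1? 24% into the stretch of the path in which the bonds change, the electronic energy at B3LYP-D3(BJ)/def2-SVP in the gas phase stands at 7.0 kcal/mol above the complex of the two partners; C5-C3 is 2.67 Å long (bond order 0.18), C5-C1 is 2.21 Å long (0.20).

Where does the transition state lie? The transition state lies at 38% of the stretch of the path in which the bonds change. How high does the path stand there? The calculation finds a barrier in electronic energy above the complex of the two partners at B3LYP-D3(BJ)/def2-SVP in the gas phase that comes to 8.9 kcal/mol. Beside it stands a barrier in electronic energy above the complex of the two partners at ωB97M-V/def2-TZVP//B3LYP-D3(BJ)/def2-SVP in the gas phase that comes to 14.6 kcal/mol. Is this transition state early or late? Judged by how far the bond changes have come at the transition state, 37% on average (under 40% early, over 60% late), the transition state is early; the per cent of the stretch says where it lies on the way, which is another measure. Along the path the bonds change in one stage.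

Look once more at C5, C3 and C1: how long are C5-C3 and C5-C1 now? 97% into the stretch of the path in which the bonds change, the electronic energy at B3LYP-D3(BJ)/def2-SVP in the gas phase stands at 22.8 kcal/mol below the complex of the two partners; C5-C3 is 1.74 Å long (bond order 0.85), C5-C1 is 1.41 Å long (1.05). The point at 97% of that stretch is not the path's end: its energy stands 30.3 kcal/mol above the minimum at the product end of the path. The step has a reaction energy of -53.1 kcal/mol in electronic energy between the minima at the two ends of the path at B3LYP-D3(BJ)/def2-SVP in the gas phase. With the geometries unchanged, a better level, ωB97M-V/def2-TZVP, gives this step a reaction energy of -46.9 kcal/mol.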